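Notes on this step, starting from the frontier orbitals. Partner A is `[CH:3]#[C:1]c1cc(F)cc(F)c1`, which bears C1 and C3, and partner B is `C[BH:2]C`, which bears B2 and H2. Partner A has the HOMO of partner A at -7.0 eV at B3LYP-D3(BJ)/def2-SVP and the LUMO of partner A at -1.5 eV at B3LYP-D3(BJ)/def2-SVP. Partner B has the HOMO of partner B at -8.3 eV at B3LYP-D3(BJ)/def2-SVP and the LUMO of partner B at -0.7 eV at B3LYP-D3(BJ)/def2-SVP. Pairing each filled orbital with the empty one on the other molecule gives two gaps to compare, and the question to carry along is which partner hands electrons to which. The gap from the HOMO of partner B to the LUMO of partner A at B3LYP-D3(BJ)/def2-SVP, 6.8 eV, is larger than the gap from the HOMO of partner A to the LUMO of partner B at B3LYP-D3(BJ)/def2-SVP, 6.3 eV.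

Now the drawing, atom by atom: `Fc1cc(F)cc([C:1]#[CH:3])c1.C[BH:2]C>>C[B:2](C)[C:1](c1cc(F)cc(F)c1)=[CH2:3]`. The step drawn here, read from left to right, is a hydroboration of an alkyne by a free monomeric borane, boron and hydrogen adding to one side over four centres. Reading off the structures, C1 carries the benzene ring with its two fluorine atoms, and C3 is the terminal carbon of the triple bond, with its own hydrogen. Boron carries two methyl groups and H2. Two bonds form, C1-B2 and C3-H2, and one breaks, B2-H2. The triple bond C1-C3 drops to a double bond. Boron ends up on the carbon that holds the ring, and H2 ends up on the terminal carbon.

The drawing leaves the path itself open. Does it pause at an intermediate, or run straight through? At the transition state, how long is each of the three bonds, and which new bond has come further? Where does that point lie between reactant and product?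

The path runs in one stage. The saddle point carries a single imaginary frequency of 364i cm-1, and its geometry has 1.82 Å for C1-B2 and 1.76 Å for C3-H2 and 1.26 Å for B2-H2 at the transition state. For reference, the path starts from B2-H2 at 1.22 Å at the reactant end of the path and finishes with C1-B2 at 1.58 Å at the product end of the path and C3-H2 at 1.09 Å.

Lengths are one measure of progress, and there is a second one. Charges are IAO charges and bond orders are Wiberg bond orders in the IAO basis, at B3LYP-D3(BJ)/def2-SVP. C1-B2 stands at 47% of its change in bond order at the transition state; C3-H2 stands at 16% of its change in bond order; B2-H2 stands at 26% of its change in bond order. C1-B2 is further along than C3-H2 at the transition state, because the bond order of C1-B2 at the transition state, 0.49, is larger than that of C3-H2, 0.15. As for where the point lies, the three forming and breaking bonds have made 29% of their change in bond order on average at the transition state, and this is an early transition state.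

Back to the question from the orbitals: which partner gives electrons? Partner A has given up 0.18 e of charge at the transition state, and partner B has taken up 0.18 e of charge at the transition state.

Now the energies. Unless the sentence names something else, read every energy as free energy (low modes after Grimme, 1 atm) at ωB97M-V/def2-TZVP on geometries from B3LYP-D3(BJ)/def2-SVP in the gas phase and every barrier as measured from the complex of the two partners. The calculation gives a 10.5 kcal/mol barrier in free energy (low modes after Grimme, 1 atm) above the complex of the two partners at ωB97M-V/def2-TZVP//B3LYP-D3(BJ)/def2-SVP in the gas phase.

What does it cost to bend each partner into shape? The electronic distortion energy of partner B at B3LYP-D3(BJ)/def2-SVP in the gas phase, 17.9 kcal/mol, is larger than that of partner A, 6.3 kcal/mol. With the attraction between the bent partners included, the 6.3 kcal/mol of electronic energy to distort partner A, the 17.9 kcal/mol of electronic energy to distort partner B and the electronic interaction energy of -21.9 kcal/mol between them add up to the barrier of 2.3 kcal/mol in electronic energy above the separated molecules at B3LYP-D3(BJ)/def2-SVP in the gas phase.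

Where does the step end? For the end of the step, the calculation has a reaction energy that comes to -40.4 kcal/mol in free energy (low modes after Grimme, 1 atm) between the minima at the two ends of the path at ωB97M-V/def2-TZVP//B3LYP-D3(BJ)/def2-SVP in the gas phase.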